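`CC[B:1](CC)[C@H:5]1[CH:6]=[CH:8][CH:4]=[C:7]1C(F)(F)F`

Boron first. B1 carries two ethyl groups and sits on C5, the one saturated ring carbon, which also bears a hydrogen. C5 has two ring neighbours: C6, which bears a hydrogen, and C7, which bears the trifluoromethyl group. The ring has five atoms, and C6-C8 and C4-C7 are its drawn double bonds.

The step as drawn is `CC[B:1](CC)[C@H:5]1[CH:6]=[CH:8][CH:4]=[C:7]1C(F)(F)F>>CC[B:1](CC)[C@@H:6]1[CH:5]=[C:7](C(F)(F)F)[CH:4]=[CH:8]1`.

As drawn, from left to right, this step is a [1,5]-sigmatropic shift of a boryl group around a cyclopentadiene ring.

Comparing the two sides: the B1-C5 bond breaks and a new B1-C6 bond forms. C6-C8 drops to a single bond, and C4-C7 drops to a single bond. C5-C7 rises to a double bond, and C8-C4 rises to a double bond. C7 has a double bond on both sides: it is a diene end next to C5 in the reactant and an inner diene carbon in the product.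

The forecaster reasoned that the empty p orbital on boron could interact with the diene in the transition state. The forecaster expected this to keep the barrier low. The forecaster thought the inductive effect of the trifluoromethyl group would stay nearly unchanged. It reasoned that an inner diene carbon should be marginally more favourable for that group. The forecaster expected the product to lie very slightly below the reactant.

Convention for these notes: unless something else is named, an energy here is an electronic energy at ωB97M-V/def2-TZVP on geometries from B3LYP-D3(BJ)/def2-SVP in the gas phase and a barrier is counted from the reactant at its lowest located minimum.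

How high is the saddle point? The calculation places it at a 5.7 kcal/mol barrier above the reactant at its lowest located minimum, in electronic energy at ωB97M-V/def2-TZVP//B3LYP-D3(BJ)/def2-SVP in the gas phase. The blind forecast of 11.0 kcal/mol for the barrier in electronic energy above the reactant at its lowest located minimum at ωB97M-V/def2-TZVP//B3LYP-D3(BJ)/def2-SVP in the gas phase came out 5.3 kcal/mol too high.

Next along the ladder comes a 5.4 kcal/mol barrier above the reactant at its lowest located minimum, in electronic energy with zero-point energy at ωB97M-V/def2-TZVP//B3LYP-D3(BJ)/def2-SVP in the gas phase.

The enthalpy of activation is the enthalpy difference between the saddle point and the reactant: the electronic energy difference plus the zero-point and thermal corrections, with no entropy term.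

For enthalpy the climb comes out as a 4.9 kcal/mol barrier above the reactant at its lowest located minimum, in enthalpy at ωB97M-V/def2-TZVP//B3LYP-D3(BJ)/def2-SVP in the gas phase. Going from electronic energy to enthalpy at B3LYP-D3(BJ)/def2-SVP in the gas phase moves the barrier, counted from the reactant at its lowest located minimum, by 0.8 kcal/mol: the two values count as about the same.

The harmonic free energy stands at a 6.0 kcal/mol barrier above the reactant at its lowest located minimum, in free energy (harmonic, 1 atm) at ωB97M-V/def2-TZVP//B3LYP-D3(BJ)/def2-SVP in the gas phase. Grimme's low-mode treatment gives a 5.7 kcal/mol barrier above the reactant at its lowest located minimum, in free energy (low modes after Grimme, 1 atm) at ωB97M-V/def2-TZVP//B3LYP-D3(BJ)/def2-SVP in the gas phase. The other standard state leaves us with a 6.0 kcal/mol barrier above the reactant at its lowest located minimum, in free energy (harmonic, 1 M) at ωB97M-V/def2-TZVP//B3LYP-D3(BJ)/def2-SVP in the gas phase and a 5.7 kcal/mol barrier above the reactant at its lowest located minimum, in free energy (low modes after Grimme, 1 M) at ωB97M-V/def2-TZVP//B3LYP-D3(BJ)/def2-SVP in the gas phase.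

Now where the step leads. The path has a reaction energy of 1.0 kcal/mol between the minima at the two ends of the path, in electronic energy at ωB97M-V/def2-TZVP//B3LYP-D3(BJ)/def2-SVP in the gas phase. It also shows a reaction energy of 2.8 kcal/mol between the minima at the two ends of the path, in electronic energy at B3LYP-D3(BJ)/def2-SVP in the gas phase. The calculation adds a reaction energy of 0.7 kcal/mol between the reactant and the product, each at its lowest located minimum, in electronic energy at ωB97M-V/def2-TZVP//B3LYP-D3(BJ)/def2-SVP in the gas phase. The blind forecast of -1.0 kcal/mol for the reaction energy in electronic energy between the reactant and the product, each at its lowest located minimum at ωB97M-V/def2-TZVP//B3LYP-D3(BJ)/def2-SVP in the gas phase came out 1.7 kcal/mol too low, which counts as a hit.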